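In `Clc1ccc(-[n:7]2[n:3][n:1][c:9](-c3ccccc3)[n:5]2)cc1>>Clc1ccc([N-:7][N+:5]#[C:9]c2ccccc2)cc1.[N:3]#[N:1]`, a para-chlorophenyl group sits on N7 and an unsubstituted phenyl group sits on C9. As drawn, from left to right, this step is a loss of dinitrogen from a 2,5-disubstituted tetrazole to a nitrile imine.

The reactant, `Clc1ccc(-[n:7]2[n:3][n:1][c:9](-c3ccccc3)[n:5]2)cc1`, has a five-membered ring of four nitrogens and one carbon. Going round it, the ring runs N7, N3, N1, C9, N5 and back to N7. C9 is the only ring carbon, and its ring neighbours are N1 and N5. N7 has N3 and N5 as its ring neighbours. N5 therefore stands between the two substituted ring atoms, while N3 and N1 form the unsubstituted side of the ring. N3, N1 and N5 carry no group at all. The chlorine stands para to N7 on its benzene ring, three ring bonds away from the carbon attached to N7 on either side.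

The ring opens at two places: C9-N1 breaks and N7-N3 breaks. N3 and N1 stay joined and leave as dinitrogen, `N#N`, drawn with a triple bond between them. One molecule thus gives two. The other product, `Clc1ccc([N-:7][N+:5]#[C:9]c2ccccc2)cc1`, is an open chain. N7 keeps its para-chlorophenyl group and now bears a formal negative charge, N5 bears a formal positive charge, and C9-N5 is drawn as a triple bond, with the phenyl group still on C9. Every pair of atoms bonded in the products was already bonded in the reactant. No hydrogen moves, and both benzene rings are drawn unchanged.

Barriers from the reactant at its lowest located minimum, in electronic energy, in the gas phase, on geometries optimised at B3LYP-D3(BJ)/def2-SVP. 38.1 kcal/mol at B3LYP-D3(BJ)/def2-SVP, 46.6 kcal/mol at ωB97M-V/def2-TZVP: this step's barrier moves by +8.5 kcal/mol between the two. The 125 steps of its class computed alike show +7.9 kcal/mol in the median for that change, eight of ten between +6.8 kcal/mol and +9.0 kcal/mol: this step lies inside that span. What to allow for on a next step of this class computed alike: 1.1 kcal/mol around the barrier at B3LYP-D3(BJ)/def2-SVP with the class's median added, as in eight of ten or more of these steps. Held against this step: the sum, 46.0 kcal/mol, lies 0.6 kcal/mol from the barrier at ωB97M-V/def2-TZVP, 46.6 kcal/mol: inside the allowance.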